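`c1ccc(O[C@@H:3]2[CH:5]=[CH:9][CH2:4]2)cc1>>c1ccc(O/[CH:3]=[CH:5]/[CH:9]=[CH2:4])cc1`

`c1ccc(C[C@H:3]2[CH:5]=[CH:9][CH2:4]2)cc1>>c1ccc(C/[CH:3]=[CH:5]/[CH:9]=[CH2:4])cc1`

The two reactions shown share their class: either one, taken from left to right as drawn, is an electrocyclic ring opening of a cyclobutene.

The two structures differ at one place: the link between C3 and the phenyl ring is an oxygen atom in the phenoxy member and a methylene carbon in the benzyl member. On the left-hand side of each reaction stands a four-membered carbon ring with one double bond and one substituent. On the right-hand side stands an open chain of four carbons with two double bonds, and the substituent sits at one end of that chain. Going by the labels, the ring runs from C3 to C5, on to C9, on to C4 and back to C3, while the chain runs from C3 through C5 and C9 to C4. The changes in the bonds are the same for both members. C3-C4 breaks, and that is the bond that opens the ring. C5-C9 drops to a single bond. C3-C5 rises to a double bond, and C9-C4 rises to a double bond. In both members the varied group is attached directly to C3, an atom whose bonds change. On the left-hand side, C3 is a ring carbon carrying that group; on the right-hand side, it is the chain end double-bonded to C5.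

Only the kind of energy changes; level and medium stay B3LYP-D3(BJ)/def2-SVP and the gas phase; the four numbers rest on the structures optimised at B3LYP-D3(BJ)/def2-SVP, on which the harmonic frequencies are computed at the same level; two reaction energies within 1.0 kcal/mol of each other are too close to call; otherwise the more negative one is named as the lower; right-hand side less left-hand side, taken between the reactant and the product, each at its lowest located minimum: that is either member's reaction energy; a molecule's zero-point-corrected energy takes in, beside the electronic energy, the energy that its harmonic vibrations keep at absolute zero. The reaction energies in electronic energy are -14.1 kcal/mol (the phenoxy member) and -12.9 kcal/mol (the benzyl member); the two differ by 1.2 kcal/mol, with the phenoxy member the lower. Taken in the zero-point-corrected energy, the reaction energy is -14.9 kcal/mol in the phenoxy member's case and -13.8 kcal/mol in the benzyl member's, so that the phenoxy member lies 1.1 kcal/mol lower. Run the benzyl member's reaction forwards and the phenoxy member's backwards, on paper: the energy of that exchange is the benzyl member's reaction energy less the phenoxy member's. From electronic energy to the zero-point-corrected energy, -0.8 kcal/mol is the shift of the phenoxy member's reaction energy and -0.9 kcal/mol that of the benzyl member's; the difference between the two changes by 0.1 kcal/mol, from +1.2 kcal/mol to +1.1 kcal/mol. The count for this class covers 177 pairs built from 120 reactions: the median sizes are 0.8 kcal/mol for the shift of a reaction energy and 0.2 kcal/mol for the change of a difference; in eight pairs out of ten the change stays at 0.3 kcal/mol or less; a lower member can be named in electronic energy in 114 pairs: in the zero-point-corrected energy the same member is lower in 111, the other in none, and the call is too close in 3; that count includes this pair. For one more pair from the class, take the difference in the zero-point-corrected energy to be its value in electronic energy: within 0.3 kcal/mol of that value eight times out of ten; in 111 of the 114 ranked pairs the lower member stays the same; for a single reaction energy the median shift is 0.8 kcal/mol, two times the difference's 0.2 kcal/mol or more; the accuracy of the harmonic treatment is not what these counts test. This pair's own difference changes by 0.1 kcal/mol between the two settings, within the rule's 0.3 kcal/mol; the ranking is the same both times: the phenoxy member lies lower in electronic energy and in the zero-point-corrected energy.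

How often such an estimate holds was counted on some computed cases of the class; for further cases it may hold less often.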